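`N[N:7]([CH:8]=O)[CH2:4]N`

Note to self, start with the ring: at the saddle point the reacting atoms C4, H4, C8 and N7 form a ring of four atoms. Drawn with its labels, the step is `N[N:7]([CH:8]=O)[CH2:4]N>>N/[N:7]=[CH:4]\N.O=[CH2:8]`. The steps of one class all share one pattern of changing bonds between the same elements; in this step a carbon-hydrogen bond forms, a carbon-hydrogen bond breaks, a carbon-nitrogen bond breaks and a carbon-nitrogen single bond becomes a double bond; the members are steps that start from one molecule, taken from two public data sets and computed anew. The sorting looks at the changing bonds and at which of them share an atom, at nothing beyond in the molecule; the members hold up to 10 non-hydrogen atoms.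

One molecule goes in, `N[CH2:4][N:7](N)[CH:8]=O`, an open chain built around N7. Take the atoms one at a time. N7 carries three groups: an amino group through a nitrogen-nitrogen bond, the formyl carbon C8, and the methylene carbon C4. C4 bears an amino group of its own, and its two hydrogens, one of which is H4, the atom to keep an eye on. C8 bears a doubly bonded oxygen and one hydrogen of its own. Now the changes. On the C4 side, C4-H4 breaks. On the formyl side, C8-H4 forms and N7-C8 breaks, which cuts the formyl carbon off from N7 and splits the molecule in two. C4-N7 rises to a double bond. New in `N/[CH:4]=[N:7]\N` is that double bond, with an amino group on each of its two atoms and a single hydrogen on C4. New in `[CH2:8]=O`, formaldehyde, is the former H4 on C8, which now bears two hydrogens and its oxygen.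

The two barriers told here count from the minimum at the reactant end of the path; in this class one molecule passes through the saddle point; all at B3LYP-D3(BJ)/def2-SVP, geometries and harmonic frequencies too, as an ideal gas at 298.15 K and 1 atm. A free energy of activation holds more than the electronic barrier: the changes in zero-point energy and thermal enthalpy, and the entropy change times minus the temperature. -3.1 kcal/mol: that is the correction of this step, whose barrier is 68.5 kcal/mol in electronic energy and 65.4 kcal/mol in free energy. In the 83 steps counted for this class the median correction is -3.5 kcal/mol, four in five from -5.1 kcal/mol to -2.4 kcal/mol; this step's correction lies inside that range. With 3.5 kcal/mol taken off, the electronic barrier met the barrier in free energy within 1.6 kcal/mol in at least four of five counted steps; the same serves for a further step of the class. Applied here the rule yields 65.0 kcal/mol, the calculation 65.4 kcal/mol; that leaves 0.4 kcal/mol, which is inside the margin.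

How often such an estimate holds was counted on some computed cases of the class; for further cases it may hold less often.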